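The question is which bonds change between which labelled atoms in the step `[CH2:3]=[S+:7][O-:8].COC(=O)[CH:1]=[CH2:9]>>COC(=O)[C@H:1]1[CH2:3][S:7][O:8][CH2:9]1`, and how high its barrier is.

The groups at the reacting atoms can be read straight off the drawing. In `[CH2:3]=[S+:7][O-:8]` the methylene end C3 bears two hydrogens and is double-bonded to S7. S7 has the formal positive charge and is single-bonded to O8, which has the formal negative charge. In `COC(=O)[CH:1]=[CH2:9]`, methyl acrylate, the double bond joins C1 and C9. C1 bears one hydrogen and the methyl ester group, whose carbonyl carbon is bonded directly to C1. C9 is a methylene end with two hydrogens.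

As drawn, from left to right, this step is a 1,3-dipolar cycloaddition of a sulfine (a thiocarbonyl oxide) to an alkene.

The sulfine reacts through its two ends, C3 and O8, and the alkene through its two carbons. C3-C1 is a new bond, and it joins the methylene end of the sulfine to the alkene carbon that bears the ester group. O8-C9 is a new bond, and it joins the oxygen of the sulfine to the methylene end of the alkene. C3-S7 drops to a single bond. C1-C9 drops to a single bond. S7 and O8 stay joined by a line drawn single on both sides of the arrow, and the two formal charges are gone from the drawn product. The ester group keeps all its own bonds, and every hydrogen stays on its carbon.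

New in `COC(=O)[C@H:1]1[CH2:3][S:7][O:8][CH2:9]1` is a neutral five-membered ring of three carbons, one sulfur and one oxygen, in which S7 bears C3 and O8, O8 bears S7 and C9, and C1 is a stereocentre carrying the ester group and one hydrogen.

Barriers from the separated molecules, in electronic energy, in the gas phase, on geometries optimised at B3LYP-D3(BJ)/def2-SVP. From M06-2X/def2-TZVP to ωB97M-V/def2-TZVP this step's barrier goes from 17.7 kcal/mol to 18.4 kcal/mol: by +0.7 kcal/mol. That move has a median of +0.3 kcal/mol in its class (423 steps computed alike) and runs from -0.3 kcal/mol to +0.8 kcal/mol in eight of ten: this step lies inside that span. Between M06-2X/def2-TZVP and ωB97M-V/def2-TZVP the class's median move is small, +0.3 kcal/mol: on a next step of this class computed alike it is the allowance that counts: 0.6 kcal/mol around the barrier at M06-2X/def2-TZVP with the median added, as in eight of ten or more of these steps. For this step too the sum came within the allowance: 18.0 kcal/mol, 0.4 kcal/mol from its barrier at ωB97M-V/def2-TZVP.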